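`CC(=O)[C:2]#[N+:7][O-:4].C[C:8]#[C:9]C=O`

An acetyl group sits on C2 of the nitrile oxide `CC(=O)[C:2]#[N+:7][O-:4]`: its carbonyl carbon is bonded directly to C2, and C2 has N7 as its only other neighbour. On the alkyne `C[C:8]#[C:9]C=O` a methyl group sits on C8 and a formyl group on C9, so the two ends of the triple bond carry different groups. The step as drawn is `CC(=O)[C:2]#[N+:7][O-:4].C[C:8]#[C:9]C=O>>CC(=O)[c:2]1[n:7][o:4][c:9](C=O)[c:8]1C`. The step drawn here, read from left to right, is a 1,3-dipolar cycloaddition of a nitrile oxide to an alkyne.

The nitrile oxide brings a chain of three atoms, C2, N7 and O4, with a triple bond between C2 and N7, a formal positive charge on N7 and a formal negative charge on O4. The alkyne brings two atoms, C8 and C9, joined by a triple bond. Two bonds form between these molecules. The new bond C2-C8 joins the carbon of the nitrile oxide to the alkyne carbon that bears the methyl group, and the new bond O4-C9 joins the oxygen of the nitrile oxide to the alkyne carbon that bears the formyl group. The product `CC(=O)[c:2]1[n:7][o:4][c:9](C=O)[c:8]1C` holds a new five-membered ring of three carbon atoms, one nitrogen atom and one oxygen atom, with N7 bonded to O4 in it. Neither formal charge remains there, and the triple bonds between C2 and N7 and between C8 and C9 no longer stand in it. C2 keeps the acetyl group, C8 the methyl group and C9 the formyl group.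

Counted from the separated molecules: electronic energies, gas phase, geometries from B3LYP-D3(BJ)/def2-SVP throughout. This step's barrier reads 8.1 kcal/mol at B3LYP-D3(BJ)/def2-SVP and 13.0 kcal/mol at ωB97M-V/def2-TZVP, a move by +4.9 kcal/mol. Eight of ten of the 107 steps of its class computed alike show a move between +3.4 kcal/mol and +6.1 kcal/mol, with a median of +4.4 kcal/mol: this step lies inside that span. What to allow for on a next step of this class computed alike: 1.7 kcal/mol around the barrier at B3LYP-D3(BJ)/def2-SVP with the class's median added, as in eight of ten or more of these steps. Tried on this step: 12.5 kcal/mol expected, 13.0 kcal/mol found at ωB97M-V/def2-TZVP: off by 0.5 kcal/mol, inside the allowance.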